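`[N-:4]=[N+:1]=[O:8].CO[C:6]1=[CH:2]CCCC1>>CO[C@:6]12CCCC[C@H:2]1[N:4]=[N:1][O:8]2`

`[N-:4]=[N+:1]=[O:8].CC(=O)[C:6]1=[CH:2]CCCC1>>CC(=O)[C@:6]12CCCC[C@H:2]1[N:4]=[N:1][O:8]2`

One class holds both reactions shown: taken from left to right as drawn, either one is a 1,3-dipolar cycloaddition of nitrous oxide to an alkene.

One change between the two: the methoxy member has a methoxy group where the acetyl member has an acetyl group. The methoxy member's group is attached to C6 through its oxygen, the acetyl member's through its carbonyl carbon. Left-hand side of each: two molecules. One is nitrous oxide, the chain N4, N1, O8, with a negative formal charge on N4 and a positive one on N1. The other is a six-membered carbon ring with a double bond between C6 and C2. Right-hand side of each: one molecule, with no formal charges. Two bonds form, O8-C6 and N4-C2, and they close a five-membered ring of C6, C2, N4, N1 and O8, which shares C6-C2 with the six-membered ring. C6-C2 drops to a single bond, and so does O8-N1. No bond is gone outright. The changed group sits directly on an atom whose bonds change, on both sides: on the left on a carbon of the double bond, on the right on a ring-fusion carbon that also bears O8. C2, next to that atom, bears N4 on the right.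

Which member has the lower, that is the more negative, reaction energy is said only for differences above 1.0 kcal/mol; both reaction energies are defined alike: the difference between the separate, relaxed molecules of the two sides, with the left-hand side subtracted; the structures of reactants and products were optimised once, at B3LYP-D3(BJ)/def2-SVP, and their harmonic frequencies come from that level too; the level B3LYP-D3(BJ)/def2-SVP and the gas phase are common to the four reaction energies; in the free energies the temperature is 298.15 K and each molecule is an ideal gas at 1 atm; both reactions join two molecules into one; the entropy lost with the free motion of two molecules enters only the free energy, with a plus sign.

In electronic energy the methoxy member shows a reaction energy of -9.1 kcal/mol, the acetyl member one of -4.4 kcal/mol: the methoxy member is lower in reaction energy by 4.7 kcal/mol.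

The methoxy member's reaction energy in free energy amounts to 5.2 kcal/mol, the acetyl member's to 9.5 kcal/mol: a difference of 4.3 kcal/mol, and the methoxy member lies lower.

Subtracting the methoxy member's reaction energy from the acetyl member's gives the energy of a formal exchange: the acetyl member's reaction forwards, the methoxy member's backwards.

The shifts from electronic energy to free energy are +14.3 kcal/mol (the methoxy member) and +13.9 kcal/mol (the acetyl member); that takes the difference from +4.7 kcal/mol to +4.3 kcal/mol: a change of 0.4 kcal/mol.

For this class the count runs over 242 pairs, which draw on 211 reactions: a pair's difference changes by a median of 0.4 kcal/mol, against 14.5 kcal/mol for a reaction energy alone, both as sizes; in eight pairs out of ten the change is 0.9 kcal/mol or less; ranking is possible in electronic energy for 177 pairs: in free energy the ranking comes out the same in 162, opposite in none, too close to call in 15; this pair was itself counted for the class.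

For one more pair from the class, carry the difference in electronic energy over unchanged; eight times out of ten the difference in free energy lies within 0.9 kcal/mol of that; the lower member stays the lower in 162 of 177 pairs that can be ranked; for a single reaction energy the median shift is 14.5 kcal/mol: at least twice a difference's 0.4 kcal/mol; whether the harmonic treatment is right in itself, these counts do not say.

This pair's own difference changes by 0.4 kcal/mol between the two settings, within the rule's 0.9 kcal/mol; in electronic energy as in free energy, the lower reaction energy belongs to the methoxy member.

How often such an estimate holds was counted on some computed cases of the class; for further cases it may hold less often.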